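`C[C:4](=[O:7])[O:2][CH2:8][CH2:3]c1ccc(Br)cc1`

H3-O7 has to be made, and H3-C3 and C8-O2 have to be broken, in the step `C[C:4](=[O:7])[O:2][CH2:8][CH2:3]c1ccc(Br)cc1>>C[C:4]([OH:7])=[O:2].Brc1ccc([CH:3]=[CH2:8])cc1`.

The step drawn here, read from left to right, is an ester pyrolysis (syn elimination of an acid from a carboxylic or carbonic ester).

What is the reactant? The molecule `CC(=O)OCCc1ccc(Br)cc1` is an acetate ester whose alcohol part is a two-carbon chain ending in a para-bromophenyl ring.

What sits at the reacting atoms? C4 is the carbonyl carbon of the ester: it bears a methyl group, a double bond to O7 and a single bond to O2. O2 links C4 to C8. C8 is a methylene carbon, bonded to O2 and to C3. C3 is a second methylene carbon, and it bears the para-bromophenyl ring, H3 and one further hydrogen.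

Where does the hydrogen go? H3 leaves C3 and ends on O7, the carbonyl oxygen. The chain between these two atoms runs from C3 through C8, O2 and C4 to O7.

What shape do the reacting atoms take at the saddle point? There they form a ring of six atoms: H3, C3, C8, O2, C4 and O7.

What comes out? The ester gives two molecules, acetic acid `C[C:4](=[O:2])[OH:7]` and para-bromostyrene `[CH2:8]=[CH:3]c1ccc(Br)cc1`. In the acid, O7 now bears the former H3, C4-O7 drops to a single bond, and O2-C4 rises to a double bond. In the alkene, C3-C8 rises to a double bond, with the ring and one hydrogen on C3 and two hydrogens on C8.

Electronic energies in the gas phase, barriers from the reactant at its lowest located minimum; both levels on geometries from B3LYP-D3(BJ)/def2-SVP.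

At M06-2X/def2-TZVP this step's barrier is 50.5 kcal/mol, at ωB97M-V/def2-TZVP 49.2 kcal/mol: a move by -1.3 kcal/mol. In its class, 202 steps computed alike, the same change comes to -2.5 kcal/mol in the median and to between -2.8 kcal/mol and -1.6 kcal/mol in eight of ten: this step lies over the upper end of that span. In eight of ten or more of these steps the class's median, added to the barrier at M06-2X/def2-TZVP, gave the barrier at ωB97M-V/def2-TZVP to within 0.9 kcal/mol: on a next step of the class computed alike allow for that much. For this step the sum did not come within the allowance: 48.0 kcal/mol, 1.2 kcal/mol from its barrier at ωB97M-V/def2-TZVP; taken as it is, the barrier at M06-2X/def2-TZVP misses that at ωB97M-V/def2-TZVP by 1.3 kcal/mol; this step is itself among the 202 steps counted.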